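Here is the molecule on our board: `Cc1c[cH:8][c:6](-[c:2]2[c:5]([NH:10]CC3=NCCN3)ccc[cH:9]2)[n:4]1[CH3:1]`. OrbMol v2 (a neural network potential) provided the structures and energies. We start at the far end, on the imidazoline ring, which holds a carbon-nitrogen double bond and an amine nitrogen. The carbon between its nitrogens carries a methylene group, and that methylene leads us to a secondary amine nitrogen bearing H10. From that nitrogen we step onto the benzene ring and walk round its atoms to C2. Here C2-C6 leaves the benzene ring and enters a pyrrole ring, with a further methyl group on the ring carbon at the far side of N4. This bond is our moving part: we hold the pyrrole ring still and swing the benzene ring, with its chain, about C2-C6.

No bond forms or breaks: this is a turn around the bond that joins two aromatic rings, through the plane. Of the four atoms beside the axis, N4 bears a methyl group, C8 bears a hydrogen, C5 bears a nitrogen substituent and C9 bears a hydrogen. Our labels for those hydrogens are H8 on C8 and H9 on C9, and H1 is one of the hydrogens of the methyl group on N4. Going through the plane brings C5 past C8 and C9 past N4. Only this passage was computed, not the one that brings C5 past N4.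

On the board we draw the pyrrole ring edge-on and let the benzene ring sweep past it, keeping our eye on the same atoms from the first frame to the last. What twist does the axis reach at the top? How tight do the hydrogens get on each edge? Does the axis bond stretch, and does the angle at C6 open? How high is the barrier, and do the end forms sit level?

We read the shape first. At the top of the barrier the twist about C2-C6 comes to 3°; it is about 70° in the starting form and about 75° in the final form. The torsion C5-C2-C6-N4 measures 177° at the top of the barrier. Now we look at each edge in turn. Where C5 passes C8, H10···H8 closes to 1.79 Å at the top of the barrier. At the top of the barrier, where C9 meets N4, H9···H1 is down to 1.97 Å. Then we look at the frame around the moving bond. In the starting form C2-C6 is 1.48 Å, at the top of the barrier 1.49 Å, in the final form 1.48 Å. The angle C2-C6-C8 passes from 130° in the starting form to 130° at the top of the barrier and to 131° in the final form.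

With the shape on the board at all three points, we turn to the energies. Numbers mean gas-phase electronic energy, counted from the starting form. The passage costs us a barrier of 12.7 kcal/mol. The path started from a single starting conformer. End minus start comes to 0.5 kcal/mol, and the two count as level. The potential was built to copy ωB97M-V with def2-TZVPD.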